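`C[C:6](=O)[O:8]/[CH:4]=[CH:9]\[C:5](c1ccc(F)cc1)=[O:7]>>C[C:6](=O)[O:7]/[C:5](c1ccc(F)cc1)=[CH:9]\[CH:4]=[O:8]`

`C[C:6](=O)[O:8]/[CH:4]=[CH:9]\[C:5](c1ccccn1)=[O:7]>>C[C:6](=O)[O:7]/[C:5](c1ccccn1)=[CH:9]\[CH:4]=[O:8]`

Read from left to right, both reactions drawn here are of one class: each is a 1,5-shift of an acyl group between the two oxygens of an enol ester of a 1,3-dicarbonyl compound.

The single change between the two structures is the ring on C5. The 4-fluorophenyl member carries a benzene ring with a fluorine para to the ring carbon bonded to C5; the 2-pyridyl member carries a pyridine ring bonded to C5 through the ring carbon next to the ring nitrogen. All other atoms of the two reactants are connected alike. Each reactant is an enol acetate: the acetyl carbon C6 is bonded to O8, O8 to C4, and C4 is joined by a double bond to C9. C9 is bonded to C5, a ketone carbon that bears O7 as its carbonyl oxygen. In both reactions O7-C6 forms and O8-C6 breaks, which carries the acetyl group from O8 to O7. In the same step C4-O8 rises to a double bond, C9-C4 drops to a single bond, C5-C9 rises to a double bond and O7-C5 drops to a single bond. The changed ring thus sits on C5, an atom that neither gains nor loses a bond to a neighbour as drawn, and C5 is directly bonded to O7, the oxygen that gains C6. Each product is again an enol acetate, now with the acetate oxygen O7 and the ring both on C5. Its chain terminates in an aldehyde, with C4 as the aldehyde carbon and O8 as its oxygen.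

The kind of energy and the medium stay the same throughout: electronic energy, in the gas phase; both levels use one set of geometries, optimised at B3LYP-D3(BJ)/def2-SVP; gaps of 1.0 kcal/mol or less are left uncalled; the two barriers have the same kind of zero: the reactant at its lowest located minimum.

At B3LYP-D3(BJ)/def2-SVP one finds a barrier of 13.2 kcal/mol for the 4-fluorophenyl member and of 14.4 kcal/mol for the 2-pyridyl member; the 4-fluorophenyl member's is the lower by 1.2 kcal/mol.

For the 4-fluorophenyl member the barrier at ωB97M-V/def2-TZVP is 16.1 kcal/mol, for the 2-pyridyl member it is 17.4 kcal/mol; between the two lies a gap of 1.3 kcal/mol, the 4-fluorophenyl member being the lower.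

With the change of level the 4-fluorophenyl member's barrier moves by +2.9 kcal/mol and the 2-pyridyl member's by +3.0 kcal/mol; the 2-pyridyl member's barrier less the 4-fluorophenyl member's makes a gap of +1.2 kcal/mol before the change and of +1.3 kcal/mol after, a move of 0.1 kcal/mol.

Across 311 counted pairs of 235 reactions in this class, a gap moves by 0.4 kcal/mol in the median where a barrier moves by 1.9 kcal/mol (sizes alone), and by 0.8 kcal/mol or less in eight pairs of ten; 175 of the pairs have a gap that is called at B3LYP-D3(BJ)/def2-SVP: at ωB97M-V/def2-TZVP the order is kept in 146 of these, turned round in none and too close to call in 29; this pair is among those counted.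

When a further pair of the class is taken up, the estimate of the gap at ωB97M-V/def2-TZVP is the gap at B3LYP-D3(BJ)/def2-SVP, to within 0.8 kcal/mol in eight cases of ten; against a gap's 0.4 kcal/mol, a barrier's own median move is 1.9 kcal/mol: twice as much or more; how true either level is lies outside these numbers.

This pair's own move of the gap, 0.1 kcal/mol, lies within the 0.8 kcal/mol that covers eight cases of ten; the 4-fluorophenyl member has the lower barrier at B3LYP-D3(BJ)/def2-SVP and at ωB97M-V/def2-TZVP alike: the order holds.

How often such an estimate holds was counted on some computed cases of the class; for further cases it may hold less often.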